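The ring of atoms in which the bonds change has five members at the transition state of the reaction `CC(=O)[CH:9]=[N+:5]=[N-:2].CC/[CH:6]=[CH:4]/C=O>>CC[C@H:6]1[N:2]=[N:5][C@@H:9](C(C)=O)[C@@H:4]1C=O`: C9, N5 and N2 come from the diazo ketone, C4 and C6 from the unsaturated aldehyde. In the diazo ketone, C9 carries one hydrogen and the acetyl group and is joined by a double bond to N5, which bears a formal positive charge. N5 is joined in turn by a double bond to the terminal nitrogen N2, which bears a formal negative charge. This gives a chain of three atoms, and its two ends, C9 and N2, are the atoms that acquire new partners in the product. In the aldehyde, the carbon-carbon double bond C4-C6 is drawn trans, with the formyl group on C4 and the ethyl group on C6. Three chain atoms and two alkene carbons make up a five-membered ring in the product, in the sequence C6, N2, N5, C9, C4. The pairing as drawn joins C9 to C4 and N2 to C6, so the acetyl and formyl groups stand on neighbouring ring carbons, while the ethyl-bearing carbon is bonded to a ring nitrogen. Two bonds form in this step, C9-C4 and N2-C6. C9-N5 drops to a single bond, and so does C4-C6. N5-N2 is drawn double in the diazo ketone and double in the product, where neither nitrogen bears a formal charge. C4, C6 and C9 each end up as ring carbons with one hydrogen and one substituent, and the product is drawn with a defined configuration at all three. Every atom of both partners stays in the product. How high is the saddle point of this step?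

No structure was relaxed in a solvent: each number there rests on single points at the gas-phase geometries and is set against the gas phase; energies are electronic, at B3LYP-D3(BJ)/def2-SVP, the barrier counted from the complex of the two partners; 0.5 kcal/mol or less counts as about the same. The calculation finds for this step a barrier of 22.4 kcal/mol in the gas phase. For acetonitrile, the conductor-like model lowers the barrier by 0.7 kcal/mol; SMD lowers it by 1.6 kcal/mol. For toluene, the conductor-like model lowers the barrier by 0.4 kcal/mol; SMD lowers it by 0.7 kcal/mol: the first counts as about the same as in the gas phase. In the conductor-like model the barrier comes out about the same in acetonitrile and in toluene: 0.3 kcal/mol apart. Charges are IAO charges. The labelled atoms are the diazo carbon C9, the nitrogens N5 and N2, and the alkene carbons C4 and C6; at them C9-C4 and N2-C6 form, C9-N5 drops to a single bond, C4-C6 drops to a single bond, and N5-N2 is drawn double on both sides. Signs aside, the labelled atoms bear 0.27 e less charge at the transition state than at the reactant end of the path. Of every 100 steps computed alike whose labelled atoms bear over 0.10 e less charge, signs aside, at the transition state, acetonitrile in the conductor-like model lowers the barrier in 31, leaves it about the same in 35 and raises it in 34: this step is one of the 31 with the lower barrier; in SMD acetonitrile lowers this step's barrier.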